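In `[CH2:3]=[CH:7]B(OC)OC` the reacting atoms are the two carbons of a vinyl group. C7 carries a boron atom that bears two methoxy groups, and C3 is the open methylene end. In `C[C:4](=[O:2])[O:9][OH:6]` the reacting atoms are those of a peracid group: the carbonyl carbon C4 with its carbonyl oxygen O2, then O9, then the outer oxygen O6, which holds H6.

What has to happen on the way to `COB(OC)[C@@H:7]1[CH2:3][O:6]1` and `C[C:4](=[O:9])[OH:2]`? O6 ends up bonded to both carbons, so C3-O6 forms and C7-O6 forms, and a three-membered ring with one oxygen results. O6-O9 breaks and O6-H6 breaks, while H6-O2 forms. C3-C7 drops to a single bond. In the acid that leaves, C4-O2 drops to a single bond and O9-C4 rises to a double bond. The whole step is `COB(OC)[CH:7]=[CH2:3].C[C:4](=[O:2])[O:9][OH:6]>>COB(OC)[C@@H:7]1[CH2:3][O:6]1.C[C:4]([OH:2])=[O:9]`.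

How high is the saddle point of this step, and does the answer depend on how it is quoted? A convention comes before any number: barriers are counted from the separated molecules; unless something else is named they are given in electronic energy, in the gas phase, at ωB97M-V/def2-TZVP//B3LYP-D3(BJ)/def2-SVP.

Under that convention the saddle point stands at a barrier of 23.8 kcal/mol in electronic energy above the separated molecules at ωB97M-V/def2-TZVP//B3LYP-D3(BJ)/def2-SVP in the gas phase.

What does zero-point energy do to this? In the frequency calculation, going from electronic energy to electronic energy with zero-point energy at B3LYP-D3(BJ)/def2-SVP in the gas phase moves the barrier, counted from the separated molecules, by 0.1 kcal/mol, which counts as about the same. The step then has a barrier of 23.9 kcal/mol in electronic energy with zero-point energy above the separated molecules at ωB97M-V/def2-TZVP//B3LYP-D3(BJ)/def2-SVP in the gas phase.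

What about enthalpy? The enthalpy of activation is the enthalpy of the saddle point minus that of the starting molecules, each taken as electronic energy plus zero-point and thermal terms. For this step, going from electronic energy to enthalpy at B3LYP-D3(BJ)/def2-SVP in the gas phase moves the barrier, counted from the separated molecules, by 0.1 kcal/mol, which counts as about the same. That leaves a barrier of 23.7 kcal/mol in enthalpy above the separated molecules at ωB97M-V/def2-TZVP//B3LYP-D3(BJ)/def2-SVP in the gas phase.

What does the free energy look like? Here going from electronic energy to free energy (harmonic, 1 atm) at B3LYP-D3(BJ)/def2-SVP in the gas phase raises the barrier, counted from the separated molecules, by 12.2 kcal/mol. The calculation finds a barrier of 36.1 kcal/mol in free energy (harmonic, 1 atm) above the separated molecules at ωB97M-V/def2-TZVP//B3LYP-D3(BJ)/def2-SVP in the gas phase.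

Does the standard state matter? With the other standard state, going from electronic energy to free energy (harmonic, 1 M) at B3LYP-D3(BJ)/def2-SVP in the gas phase raises the barrier, counted from the separated molecules, by 10.3 kcal/mol. The corresponding value is a barrier of 34.2 kcal/mol in free energy (harmonic, 1 M) above the separated molecules at ωB97M-V/def2-TZVP//B3LYP-D3(BJ)/def2-SVP in the gas phase.

Now the same geometries at other levels of theory. Set side by side, the barrier in electronic energy above the separated molecules in the gas phase, always with the saddle point and the minima on both sides as optimised at B3LYP-D3(BJ)/def2-SVP, comes to 10.6 kcal/mol at B3LYP-D3(BJ)/def2-SVP, 28.4 kcal/mol at M06-2X/def2-TZVP, 21.4 kcal/mol at ωB97X-D/6-311+G(d,p), 24.2 kcal/mol at ωB97X-D/def2-TZVP and 23.8 kcal/mol at ωB97M-V/def2-TZVP. Against the level of the geometry itself, in electronic energy in the gas phase, the change from B3LYP-D3(BJ)/def2-SVP to ωB97X-D/6-311+G(d,p)//B3LYP-D3(BJ)/def2-SVP raises the barrier, counted from the separated molecules, by 10.8 kcal/mol. With the other basis set, in electronic energy in the gas phase, the change from B3LYP-D3(BJ)/def2-SVP to ωB97X-D/def2-TZVP//B3LYP-D3(BJ)/def2-SVP raises the barrier, counted from the separated molecules, by 13.6 kcal/mol. For the remaining functional, in electronic energy in the gas phase, the change from B3LYP-D3(BJ)/def2-SVP to M06-2X/def2-TZVP//B3LYP-D3(BJ)/def2-SVP raises the barrier, counted from the separated molecules, by 17.8 kcal/mol.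

One question on the free energy is still open: what comes of treating the low modes differently? In that treatment, going from electronic energy to free energy (low modes after Grimme, 1 atm) at B3LYP-D3(BJ)/def2-SVP in the gas phase raises the barrier, counted from the separated molecules, by 13.1 kcal/mol. The step then shows a barrier of 37.0 kcal/mol in free energy (low modes after Grimme, 1 atm) above the separated molecules at ωB97M-V/def2-TZVP//B3LYP-D3(BJ)/def2-SVP in the gas phase.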